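In the reaction `CCC[C:4]([CH:8]=[CH2:5])=[CH2:9].CO/[CH:7]=[CH:3]/C#N>>CCC[C:4]1=[CH:8][CH2:5][C@H:7](OC)[C@@H:3](C#N)[CH2:9]1`, the propyl group sits on C4, next to the methylene end C9, and the other methylene end, C5, is attached to C8. C7 carries a methoxy group and C3 a cyano group, and these two carbons are joined by a double bond. C5-C7 and C9-C3 form and close a six-membered ring in the product. C7-C3, C5-C8 and C4-C9 each drop to a single bond, and C8-C4 rises to a double bond. As drawn, from left to right, this step is a Diels-Alder reaction.

The saddle point and the minima on both sides were optimised at B3LYP-D3(BJ)/def2-SVP. At the saddle point the reacting atoms form a ring of six atoms, and its shape is endo, with the cyano group as the reference group. Each of the other levels is a single point on these geometries. How high is the barrier at the geometry's own level, and what number does each other level give for this one saddle point? Unless something else is named, an energy here is an electronic energy at B3LYP-D3(BJ)/def2-SVP in the gas phase and a barrier is counted from the separated molecules. With the saddle point and the minima on both sides kept as optimised at B3LYP-D3(BJ)/def2-SVP, the barrier in electronic energy above the separated molecules in the gas phase comes to 20.4 kcal/mol at B3LYP-D3(BJ)/def2-SVP, 29.8 kcal/mol at B3LYP/def2-SVP, 19.9 kcal/mol at B3LYP-D3(BJ)/6-31G(d), 18.4 kcal/mol at PBE0-D3(BJ)/def2-SVP, 21.0 kcal/mol at PBE0-D3(BJ)/def2-TZVP and 26.6 kcal/mol at ωB97M-V/def2-TZVP.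

Now the reaction energies, level by level. For the reaction as a whole, the sequence opens with a reaction energy of -39.4 kcal/mol in electronic energy between the separate, relaxed molecules of the two sides at B3LYP-D3(BJ)/def2-SVP in the gas phase. Next stands a reaction energy of -32.2 kcal/mol in electronic energy between the separate, relaxed molecules of the two sides at B3LYP/def2-SVP//B3LYP-D3(BJ)/def2-SVP in the gas phase. Then comes a reaction energy of -39.6 kcal/mol in electronic energy between the separate, relaxed molecules of the two sides at B3LYP-D3(BJ)/6-31G(d)//B3LYP-D3(BJ)/def2-SVP in the gas phase. The sequence continues with a reaction energy of -49.1 kcal/mol in electronic energy between the separate, relaxed molecules of the two sides at PBE0-D3(BJ)/def2-SVP//B3LYP-D3(BJ)/def2-SVP in the gas phase. The next entry is a reaction energy of -43.7 kcal/mol in electronic energy between the separate, relaxed molecules of the two sides at PBE0-D3(BJ)/def2-TZVP//B3LYP-D3(BJ)/def2-SVP in the gas phase. It closes with a reaction energy of -42.1 kcal/mol in electronic energy between the separate, relaxed molecules of the two sides at ωB97M-V/def2-TZVP//B3LYP-D3(BJ)/def2-SVP in the gas phase.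

How far does each single point stand from the geometry's own level for the barrier? Taking the levels in the same order, in electronic energy in the gas phase, the change from B3LYP-D3(BJ)/def2-SVP to B3LYP/def2-SVP//B3LYP-D3(BJ)/def2-SVP raises the barrier, counted from the separated molecules, by 9.4 kcal/mol. Next, in electronic energy in the gas phase, the change from B3LYP-D3(BJ)/def2-SVP to B3LYP-D3(BJ)/6-31G(d)//B3LYP-D3(BJ)/def2-SVP moves the barrier, counted from the separated molecules, by 0.5 kcal/mol: the two values count as about the same. For the third single point, in electronic energy in the gas phase, the change from B3LYP-D3(BJ)/def2-SVP to PBE0-D3(BJ)/def2-SVP//B3LYP-D3(BJ)/def2-SVP lowers the barrier, counted from the separated molecules, by 2.0 kcal/mol. For the fourth, in electronic energy in the gas phase, the change from B3LYP-D3(BJ)/def2-SVP to PBE0-D3(BJ)/def2-TZVP//B3LYP-D3(BJ)/def2-SVP moves the barrier, counted from the separated molecules, by 0.6 kcal/mol: the two values count as about the same. Finally, in electronic energy in the gas phase, the change from B3LYP-D3(BJ)/def2-SVP to ωB97M-V/def2-TZVP//B3LYP-D3(BJ)/def2-SVP raises the barrier, counted from the separated molecules, by 6.2 kcal/mol.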